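We have this step on the board, and the bonds come straight off the drawing: `C(=O)(c1cc(F)c[c:8]c1N(C[CH:1]=[CH2:4])C(c1oc(Cn2nc(C(F)(F)F)cc2C(F)(F)F)cc1)=O)OC>>C1[CH:1][CH2:4][c:8]2cc(F)cc(C(=O)OC)c2N1C(c1ccc(o1)Cn1c(cc(n1)C(F)(F)F)C(F)(F)F)=O`. C4-C8 forms. Nothing is drawn as breaking outright. C4-C1, double in the reactant, becomes a single bond. The drawing shows a six-membered ring closure by an aryl radical onto an allyl group.

Let us look at what stands around those atoms. C8 is the ring carbon drawn with the radical, and it sits next to the ring carbon bearing the nitrogen. That nitrogen holds the allyl group through a methylene joined to C1, and C4 is the terminal methylene of the double bond. The same nitrogen also carries a furan carbonyl group, and the far side of the furan holds a pyrazole with two trifluoromethyl groups. The ester group stands on the other ring carbon next to the nitrogen-bearing one, and a fluorine stands meta to C8. In the product, the unpaired electron is drawn on C1.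

So we have some questions. How close are C4 and C8 in the transition structure? How much has C4-C1 stretched there? The transition state has C4-C8 at 2.33 Å in the transition state and a C4-C1 distance of 1.35 Å at the saddle. For comparison, the reactant has C4-C1 measuring 1.32 Å at the start of the path, and the product has C4-C1 at 1.49 Å at the path's product end. Alongside it stands a C4-C8 distance of 1.51 Å at the path's end.

Now we turn to the energies: counting starts at the path's first minimum, with gas-phase free energy (Grimme's treatment of low modes, 1 atm and 298 K). A neural network potential named OrbMol v2 produced both energies and geometries. How high is the climb? The calculation shows a barrier that comes to 5.1 kcal/mol. And what of the step as a whole? For that we have a -38.1 kcal/mol reaction energy between the path's two minima. The barrier comes from a single starting conformer. The potential was fitted to ωB97M-V in def2-TZVPD.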